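`C[NH:1][CH2:7][N:2](C)[CH3:5]`

The bonds to be made and broken run among C5, C7, N1 and N2 in `C[NH:1][CH2:7][N:2](C)[CH3:5]>>C[N:2]=[CH2:7].C[NH:1][CH3:5]`. In this step a carbon-nitrogen bond forms, two carbon-nitrogen bonds break and a carbon-nitrogen single bond becomes a double bond; the steps of its class, steps that start from one molecule, taken from a public data set and computed anew, all share this pattern of bonds between the same elements. Of a structure only the changing bonds, and which of them have an atom in common, decide on membership; 10 non-hydrogen atoms is the largest member's size. The reactant `C[NH:1][CH2:7][N:2](C)[CH3:5]` is an aminal: one methylene carbon, C7, carries two hydrogens and stands between two nitrogens. N1 is a secondary amine nitrogen, bearing a hydrogen, a methyl group and C7. N2 is a tertiary amine nitrogen, bearing C7 and two methyl groups, and C5 is the carbon of one of those methyl groups. C5-N2 breaks. C5-N1 forms, which puts that methyl group on the other nitrogen. C7-N1 breaks, and C7-N2 rises to a double bond. All four changes belong to the same step, and at the saddle point the reacting atoms form a ring of four atoms, with N1, C5, N2 and C7 in turn around it. Two molecules come out of the step. The imine `[CH2:7]=[N:2]C` has its new double bond between N2 and C7, and N2 now bears one methyl group. The secondary amine `C[NH:1][CH3:5]` has its new bond at N1, which now bears two methyl groups and a hydrogen. Electronic energies in the gas phase, barriers from the minimum at the reactant end of the path; both levels on geometries from B3LYP-D3(BJ)/def2-SVP. Between M06-2X/def2-TZVP and ωB97M-V/def2-TZVP this step's barrier moves by -1.6 kcal/mol: from 92.4 kcal/mol to 90.8 kcal/mol. Its class, 162 steps computed alike, has a median of -1.2 kcal/mol for that change, with eight of ten from -1.9 kcal/mol to -0.5 kcal/mol: this step lies inside that span. The barrier at ωB97M-V/def2-TZVP of a next step computed alike is estimated by its barrier at M06-2X/def2-TZVP with the class's median added, give or take 0.7 kcal/mol: in the class itself that held for eight of ten or more of the steps. With nothing added this step's barrier at M06-2X/def2-TZVP lies 1.6 kcal/mol from the one at ωB97M-V/def2-TZVP; the class's median brings it to 91.2 kcal/mol, which is 0.4 kcal/mol off: within the allowance. This step is one of the 162 steps counted.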